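Bonds to make and break in `[CH3:6][OH:1].CC(C)/[CH:2]=[N:8]/C>>[CH2:6]=[O:1].CC(C)[CH2:2][NH:8]C`: H6-C2 and H1-N8 form, H6-C6 and O1-H1 break. The step drawn here, read from left to right, is an uncatalysed transfer of two hydrogens from an alcohol to an imine.

The alcohol is methanol, `[CH3:6][OH:1]`: C6 carries three hydrogens, H6 among them, and O1 carries H1. Of the three carbon-hydrogen bonds on C6, H6-C6 is the one that breaks; the other two hydrogens stay on C6 through the step. The imine is `CC(C)/[CH:2]=[N:8]/C`: C2 and N8 are joined by the double bond, C2 carries one hydrogen and an isopropyl group, and N8 carries a methyl group and no hydrogen. As drawn, the isopropyl group and the methyl group lie on opposite sides of C2-N8. Neither reactant has a ring or a formal charge.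

Reading the labels across the arrow: H6 passes from carbon to carbon, C6 to C2, and H1 passes from oxygen to nitrogen, O1 to N8. Each hydrogen therefore lands on one end of the imine double bond. C6-O1 rises to a double bond and C2-N8 drops to a single bond. The isopropyl group and the methyl group on N8 take part in none of the bond changes.

New in the products: formaldehyde, `[CH2:6]=[O:1]`, where C6 now bears two hydrogens and a double bond to O1, and the secondary amine `CC(C)[CH2:2][NH:8]C`, where C2 now bears the former H6 beside its own hydrogen and N8 bears the former H1 beside its methyl group.

On geometries from B3LYP-D3(BJ)/def2-SVP throughout: electronic energies in the gas phase, with barriers from the separated molecules. This step's barrier reads 19.3 kcal/mol at B3LYP-D3(BJ)/def2-SVP and 29.5 kcal/mol at ωB97M-V/def2-TZVP, a move by +10.2 kcal/mol. The class's own record, 92 steps computed alike: a median move of +10.8 kcal/mol, eight of ten from +10.2 kcal/mol to +11.9 kcal/mol: this step lies at the lower edge of that span. Add the class's median to a barrier at B3LYP-D3(BJ)/def2-SVP: in eight of ten or more of these steps the sum lay within 1.1 kcal/mol of the barrier at ωB97M-V/def2-TZVP; on a next step of the class allow for as much. For this step too the sum came within the allowance: 30.1 kcal/mol, 0.6 kcal/mol from its barrier at ωB97M-V/def2-TZVP; taken as it is, the barrier at B3LYP-D3(BJ)/def2-SVP misses that at ωB97M-V/def2-TZVP by 10.2 kcal/mol; this step is itself among the 92 steps counted.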